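How far along its path does the saddle point of this azide and alkene step lie, and where does that stand among steps of its kind?

Start with the groups at the reacting atoms, and take the whole reaction as drawn: `COC[N:1]=[N+:6]=[N-:3].CC[C:8](C)=[CH2:9]>>CC[C@:8]1(C)[N:3]=[N:6][N:1](COC)[CH2:9]1`. The azide `COC[N:1]=[N+:6]=[N-:3]` is a chain of three nitrogens, N1, N6 and N3. N1 carries a methoxymethyl group: a methylene attached to N1, then an oxygen, then a methyl. N6, in the middle of the chain, bears a formal positive charge and has no substituent. N3, at the open end of the chain, bears a formal negative charge and has no substituent either. The alkene `[CH2:9]=[C:8](C)CC` has its double bond between C8 and C9. C9 is a methylene end, with two hydrogens and no carbon group. C8 carries a methyl group and an ethyl group and has no hydrogen.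

As drawn, from left to right, this step is a 1,3-dipolar cycloaddition of an azide to an alkene.

Now pair up the ends. The two ends of the azide chain meet the two carbons of the alkene, and the drawn product `CC[C@@:8]1(C)[CH2:9][N:1](COC)[N:6]=[N:3]1` tells us which meets which. Two bonds form. N1-C9 joins the nitrogen with the methoxymethyl group to the methylene end. N3-C8 joins the unsubstituted end nitrogen to the carbon with the methyl and ethyl groups. C9-C8 drops to a single bond, and N1-N6 drops to a single bond. N6-N3 is drawn double in the azide and double in the product. The drawn product carries no formal charges.

Walk round the product and you pass C8, N3, N6, N1 and C9, a ring of five atoms. N1 keeps its methoxymethyl group, now beside its bonds to N6 and C9. C9 is a ring methylene between N1 and C8. C8 keeps its methyl and ethyl groups, and with N3 and C9 it has four different neighbours, drawn as a stereocentre. At the saddle point the reacting atoms form a ring of five atoms, and the two bonds to follow along the path are N1-C9 and N3-C8.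

Counted from the complex of the two partners, the energies are electronic, at B3LYP-D3(BJ)/def2-SVP in the gas phase; how far a bond has come is measured by the share made of its change in Wiberg bond order from end to end of the path. The step has a barrier of 19.6 kcal/mol and a reaction energy of -22.9 kcal/mol. At the saddle point N1-C9 measures 2.16 Å (bond order 0.33) and N3-C8 measures 2.16 Å (bond order 0.33). On the mean the two forming bonds have come 34% of their way at the saddle point; the 434 steps of its class computed alike show a median of 35%, eight of ten between 26% and 39%: this step lies inside that span. Cut in two at their median reaction energy, -21.0 kcal/mol, these steps part so: the more downhill half has its saddle points at a median of 34%, the other half at 37%: in this class the bonds have come less far at the saddle points of the more downhill steps; this step is of the more downhill half. Beside two other classes computed alike, from the most downhill on, each with its median reaction energy and the median of how far the bonds have come at its saddle points: an intramolecular Diels-Alder reaction, 166 steps: -36.3 kcal/mol, 35%; this step's class, 434 steps: -21.0 kcal/mol, 35%; a [2+2] cycloreversion of a cyclobutanone to a ketene and an alkene, 32 steps: +22.7 kcal/mol, 52%. Eight of ten or more of the steps of this step's class keep within 9 points of its median; allow for as much on a next step of the class; less far the more downhill that next step is.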